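`c1c(-n2n[c:5](cc2NC(Nc2ccccc2)=O)[C:4]2([CH3:7])[CH2:2][CH2:3][CH2:6][CH2:8][CH2:1]2)cccc1`

We begin with the groups beside the moving part: C4 holds the methyl C7 and, through C5, a pyrazole, which carries a phenyl on one nitrogen and a phenyl urea on a ring carbon. On the board we have `c1c(-n2n[c:5](cc2NC(Nc2ccccc2)=O)[C:4]2([CH3:7])[CH2:2][CH2:3][CH2:6][CH2:8][CH2:1]2)cccc1`. The atoms we follow are the cyclohexane ring C4-C1-C8-C6-C3-C2. The motion is a cyclohexane ring passing out of its chair. We watch C4 first, the ring atom that bears both substituents. The source of the coordinates and energies is a neural network potential named OrbMol v2.

Seeing only the drawing, the forecaster took this chair as probably the better one for the geminal pair, since the flat pyrazole could turn edge-on over the axial hydrogens on C8 and C3 while the methyl avoided the axial site. Some strain still remained, from those contacts and from gauche relationships with the ring bonds at C1 and C2. Taking the parent cyclohexane as a yardstick, the forecaster reasoned that leaving the chair would splay the C1 and C2 arms and carry the pyrazole away from its contacts, releasing part of that strain. The twist-boat could also give both substituents on C4 roughly isoclinal positions, which would bring the end a little under the parent ring. Eclipsing at the fully substituted C4 would be costly, but the half-chair could flatten around C8, C6 and C3 instead, which kept the barrier near the parent value or slightly below it. The urea and the phenyl groups were judged passive, with the pyrazole perhaps turning slightly.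

Now we turn to the calculation. C7 on C4 is equatorial and C5 on C4 is axial in the starting chair. The path starts from this chair, which need not be the lower one. The two minima are a chair and a twist-boat. The total pucker of the ring moves from 0.57 Å through 0.57 Å at the top to 0.77 Å. Counting starts at the first minimum, in gas-phase electronic energy. Our path crosses a 10.1 kcal/mol barrier. The path started from one starting conformer. The guess for the barrier, 10.0 kcal/mol, turned out 0.1 kcal/mol too low. The second minimum sits 6.0 kcal/mol above the first, and we add 4.1 kcal/mol for the reverse step. For the end minus the start the forecast came to 4.7 kcal/mol, 1.3 kcal/mol too low. The potential approximates ωB97M-V in def2-TZVPD. The bonds stay as drawn from start to end. This is the first leg of a ring inversion; the way on to the other chair was not computed.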